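Start with what the drawing alone can vouch for. The nitrone `C=[N+]([O-])CC` meets the alkene `CC(C)=CC(=O)C(F)(F)F`, and the reaction as drawn is `CC[N+:7](=[CH2:8])[O-:4].C[C:1](C)=[CH:2]C(=O)C(F)(F)F>>CC[N:7]1[CH2:8][C:1](C)(C)[C@@H:2](C(=O)C(F)(F)F)[O:4]1`. Two bonds form, C8-C1 and O4-C2, and a ring of five atoms closes. C1-C2 drops to a single bond, and so does C8-N7. C1 carries two methyl groups, while C2 carries one hydrogen and the trifluoroacetyl group, whose carbonyl carbon is bonded directly to C2. The second member has the same nitrone and takes the alkene `C[C:1](C)=[CH:2]CC#N` as its partner. Its C1 again carries two methyl groups, and its C2 carries a cyanomethyl group, with one saturated carbon between the cyano group and C2. The one change therefore sits on C2, an atom that gains a bond.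

What might that change do to the barrier? The forecaster reasoned that the cyano group would pull only weakly on the double bond through its methylene. It expected the conjugated carbonyl of the trifluoroacetyl group to draw electron density out of the alkene. The forecaster concluded that the trifluoroacetyl member would have the lower barrier and guessed a figure for the gap.

The level is ωB97M-V/def2-TZVP//B3LYP-D3(BJ)/def2-SVP in the gas phase, the energies are given in electronic energy and a barrier is counted from the separated molecules, unless something else is named. Each member's transition state is the endo one; the exo paths are not compared here. On the direction of the effect, the blind forecast that the trifluoroacetyl member would have the lower barrier holds: the barrier in electronic energy above the separated molecules at ωB97M-V/def2-TZVP//B3LYP-D3(BJ)/def2-SVP in the gas phase for the cyanomethyl member, 15.4 kcal/mol, is higher than that for the trifluoroacetyl member, 10.7 kcal/mol. The blind forecast of 6.0 kcal/mol for the gap by which the trifluoroacetyl member would lie below the other, both barriers taken in electronic energy above the separated molecules at ωB97M-V/def2-TZVP//B3LYP-D3(BJ)/def2-SVP in the gas phase, came out 1.3 kcal/mol too large, which counts as a hit. In the calculation, the barrier in electronic energy above the separated molecules at ωB97M-V/def2-TZVP//B3LYP-D3(BJ)/def2-SVP in the gas phase of the trifluoroacetyl member lies 4.7 kcal/mol below that of the cyanomethyl member.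

A barrier alone says nothing about the atoms, and the transition states have to be examined bond by bond. The bond orders are of Wiberg's kind, in the IAO basis, at B3LYP-D3(BJ)/def2-SVP. The changed group stands on C2. How far has O4-C2 come at each transition state? The share of its change in bond order that O4-C2 has made at the transition state of the trifluoroacetyl member, 20%, is smaller than that at the transition state of the cyanomethyl member, 36%. What is its length at that point? O4-C2 at the transition state of the cyanomethyl member, 2.12 Å, is shorter than that bond at the transition state of the trifluoroacetyl member, 2.40 Å.

Then the bond at the other alkene carbon needs the same questions. The share of its change in bond order that C8-C1 has made at the transition state of the trifluoroacetyl member, 55%, is larger than that at the transition state of the cyanomethyl member, 41%. As for its length, C8-C1 at the transition state of the cyanomethyl member, 2.15 Å, is longer than that bond at the transition state of the trifluoroacetyl member, 1.95 Å. How do the two bonds of the trifluoroacetyl member stand to each other? At the transition state of the trifluoroacetyl member, O4-C2 is less advanced than C8-C1. And where on the path do the two transition states stand? The transition state is early in both members.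

A sceptic will also ask how much hangs on the method used for the energies. The barrier in electronic energy above the separated molecules at B3LYP-D3(BJ)/def2-SVP in the gas phase for the trifluoroacetyl member, 2.7 kcal/mol, is lower than that for the cyanomethyl member, 9.4 kcal/mol. Where does the step end? The reaction energy in electronic energy between the separate, relaxed molecules of the two sides at ωB97M-V/def2-TZVP//B3LYP-D3(BJ)/def2-SVP in the gas phase for the trifluoroacetyl member, -28.4 kcal/mol, is higher than that for the cyanomethyl member, -36.3 kcal/mol.

Does the O4-C2 distance at the transition state go along with the barrier here?

In this pair the lower barrier in electronic energy above the separated molecules at ωB97M-V/def2-TZVP//B3LYP-D3(BJ)/def2-SVP in the gas phase goes with the longer O4-C2 distance at the transition state.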